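`C/[N:7]=[C:3](\c1ccccc1Cl)[O:8][c:4]1ccccc1`

A methyl group sits on N7 in `C/[N:7]=[C:3](\c1ccccc1Cl)[O:8][c:4]1ccccc1`. C3 carries a chlorophenyl ring, with the chlorine on the ring carbon next to the one bonded to C3. O8 links C3 to C4, a carbon of a phenyl ring with no substituent. The product side is `C[N:7]([C:3](c1ccccc1Cl)=[O:8])[c:4]1ccccc1`. As drawn, from left to right, this step is a Chapman rearrangement.

What kind of molecule stands on each side? The left molecule is an aryl imidate: C3 is double-bonded to nitrogen and single-bonded to oxygen, and that oxygen carries the phenyl ring. The right molecule is an amide of a chlorobenzoic acid, and its nitrogen bears no hydrogen. Both sides have the same atoms, which makes the two molecules isomers, and neither carries a formal charge.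

Which bonds are new on the product side, and which are gone? C4-N7 forms, a new bond from the phenyl ring to nitrogen. C4-O8 breaks. C4 passes from O8 to N7.

What becomes of the two bonds between C3 and the heteroatoms? O8-C3 rises to a double bond, the carbonyl of the amide. C3-N7 drops to a single bond, the amide link.

How many neighbours does each heteroatom have on each side? On the left, N7 has two, the methyl carbon and C3, and O8 has two, C3 and C4. On the right, N7 has three, the methyl carbon, C3 and C4, and O8 has one, C3.

A reaction energy is the difference between the reactant and the product, each at its lowest located minimum; both levels are run on one set of geometries, from B3LYP-D3(BJ)/def2-SVP; all energies are electronic energies in the gas phase. This step's reaction energy is -18.1 kcal/mol at B3LYP/def2-SVP and -22.1 kcal/mol at B3LYP-D3(BJ)/def2-SVP; that is a shift of -4.0 kcal/mol. Over 151 counted steps of this class, the shift has its median at -2.4 kcal/mol; -3.4 kcal/mol to -1.7 kcal/mol holds eight of ten; this step, one of those counted, lies under that span. Given a further step of the class, the estimate of the reaction energy at B3LYP-D3(BJ)/def2-SVP is the value at B3LYP/def2-SVP less 2.4 kcal/mol, usually to within 1.0 kcal/mol, as far as that span reaches from the median; it is the shift's spread that the margin measures: how near either level comes to the true value is another matter. For this step the rule yields -18.1 kcal/mol less 2.4 kcal/mol, that is -20.5 kcal/mol; the value computed at B3LYP-D3(BJ)/def2-SVP is -22.1 kcal/mol, 1.6 kcal/mol away, outside the margin.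

How often such an estimate holds was counted on some computed cases of the class; for further cases it may hold less often.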